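Question: how high is the barrier for loss of carbon monoxide from `N#CC(=O)C=O`, and what does the transition state look like?

The forecaster could see the drawn structures, the list of bonds that change, and the level and medium asked for. It could see nothing of the calculation. With labels the reaction is `N#[C:6][C:7](=[O:1])[CH:9]=O>>[O+:1]#[C-:7].N#[C:6][CH:9]=O`. In the reactant C7 carries the oxygen O1 and sits between two carbon neighbours, the cyano carbon C6 and the aldehyde carbon C9. In the products C7 and O1 have left as carbon monoxide `[C-:7]#[O+:1]`, and the cyano group stands on the aldehyde carbon in `N#[C:6][CH:9]=O`. C7-C6 breaks, C9-C7 breaks, and C9-C6 forms. The three carbon atoms C6, C7 and C9 make up the ring of three atoms at the transition state.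

The forecaster pictured C6 as a bridge between C7 and C9 during the shift. It reasoned that the cyano carbon could use its pi system to keep hold of both partners. It argued that two sigma bonds between carbons are given up while only one is made, and that the leaving fragment must also reorganize into carbon monoxide. The barrier should therefore be high, yet the forecaster thought it would stay below the cost of a full homolysis. For the geometry, the forecaster expected the migrating C6 to stand roughly midway between its old and its new partner, so that C7-C6 would be clearly stretched. C9-C7 was expected to be somewhat more advanced, though not yet gone, since the forecaster judged that the carbonyl on C7 would still be short of a triple bond. With both breaking bonds stretched to a like degree and the forming bond at a like stage, the forecaster concluded that the transition state would be central.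

Now the calculation, beginning with the geometry. At the start it gives a C9-C7 distance of 1.53 Å at the reactant end of the path and a C7-C6 distance of 1.47 Å. At the saddle point it gives 1.92 Å for C9-C6 and 1.56 Å for C9-C7 and 2.10 Å for C7-C6 at the transition state. The saddle point has a single imaginary frequency of 561i cm-1, and the path runs in one stage.

How far has each bond changed there? A convention is needed: by bond order is meant the Wiberg bond order in the IAO basis, by charge the IAO charge, at B3LYP-D3(BJ)/def2-SVP. By the calculation, C7-C6 stands at 72% of its change in bond order at the transition state, while C9-C6 stands at 43% of its change in bond order. For the second breaking bond, C9-C7 stands at 8% of its change in bond order. In the comparison of the two breaking bonds, the bond order of C9-C7 at the transition state, 0.85, is larger than that of C7-C6, 0.28. As for the sequence, along the path C7-C6 changes before C9-C7, and along the path C9-C6 lags behind C7-C6. Over all three bonds, the three forming and breaking bonds have made 41% of their change in bond order on average at the transition state. The carbonyl bond is found as C7-O1 with a bond order of 2.31.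

Then the energies, with their convention: unless something else is named, an energy here is an electronic energy at ωB97M-V/def2-TZVP on geometries from B3LYP-D3(BJ)/def2-SVP in the gas phase, and a barrier is counted from the minimum at the reactant end of the path. The calculation gives a 54.0 kcal/mol barrier in electronic energy above the minimum at the reactant end of the path at ωB97M-V/def2-TZVP//B3LYP-D3(BJ)/def2-SVP in the gas phase. For the whole step it gives a reaction energy of -3.7 kcal/mol in electronic energy between the minima at the two ends of the path at ωB97M-V/def2-TZVP//B3LYP-D3(BJ)/def2-SVP in the gas phase.

The verdicts follow, item by item. On the barrier: the blind forecast of 48.0 kcal/mol for the barrier in electronic energy above the minimum at the reactant end of the path at ωB97M-V/def2-TZVP//B3LYP-D3(BJ)/def2-SVP in the gas phase came out 6.0 kcal/mol too low. On the bond to the aldehyde carbon: the blind forecast of 1.95 Å for C9-C7 at the transition state came out 0.39 Å too long. On the bond to the cyano carbon: the forecast of 1.90 Å for C7-C6 came out 0.20 Å too short. On the position of the transition state: the blind forecast that the transition state would be central holds: the transition state is central.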